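`CC(=O)N(C)[C:6]1=[C:4](C#N)[C@H:7]2O[C@@H:8]1[CH:2]=[CH:1]2`

C7-C4 and C8-C6 are the two bonds that have to break in `CC(=O)N(C)[C:6]1=[C:4](C#N)[C@H:7]2O[C@@H:8]1[CH:2]=[CH:1]2>>CC(=O)N(C)[C:6]#[C:4]C#N.o1[cH:7][cH:1][cH:2][cH:8]1`, and no bond has to form between atoms that are still apart. I read the left side. C7 and C8 are the two carbons held by the oxygen bridge. C4 carries the cyano group. C6 carries the nitrogen with its methyl and acetyl groups. C1 and C2 are the alkene carbons between C7 and C8. Now the right side. C6-C4 is drawn triple there. C1-C2 drops to a single bond. C7-C1 rises to a double bond. C2-C8 rises to a double bond. The oxygen stays on C7 and C8, now in a five-membered ring. The step drawn here, read from left to right, is a retro-Diels-Alder loss of an alkyne from a 7-oxanorbornadiene to a furan.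

I have one set of structures. The saddle point and the minima on both sides were optimised at B3LYP-D3(BJ)/def2-SVP. Every other level is a single point on those geometries. How high is the barrier at each level? What reaction energy does each level give? How far does each level stand from the geometry's own, and in which direction? I take them in turn. The level here is B3LYP-D3(BJ)/def2-SVP in the gas phase and the kind of energy electronic energy, save where another is named; a barrier is measured from the reactant at its lowest located minimum.

My starting point is a 35.1 kcal/mol barrier in electronic energy above the reactant at its lowest located minimum at B3LYP-D3(BJ)/def2-SVP in the gas phase. The next basis set brings a 36.4 kcal/mol barrier in electronic energy above the reactant at its lowest located minimum at B3LYP-D3(BJ)/6-31G(d)//B3LYP-D3(BJ)/def2-SVP in the gas phase. Staying on that basis set, I reach a 36.6 kcal/mol barrier in electronic energy above the reactant at its lowest located minimum at B3LYP/6-31G(d)//B3LYP-D3(BJ)/def2-SVP in the gas phase. A further functional on that basis set gives a 40.4 kcal/mol barrier in electronic energy above the reactant at its lowest located minimum at M06-2X/6-31G(d)//B3LYP-D3(BJ)/def2-SVP in the gas phase. On the first basis set again, I note a 40.6 kcal/mol barrier in electronic energy above the reactant at its lowest located minimum at PBE0-D3(BJ)/def2-SVP//B3LYP-D3(BJ)/def2-SVP in the gas phase. The final entry on that basis set is a 42.9 kcal/mol barrier in electronic energy above the reactant at its lowest located minimum at ωB97X-D/def2-SVP//B3LYP-D3(BJ)/def2-SVP in the gas phase.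

Now the other end of the step, the alkyne and the furan apart from each other. I keep the same order. The geometry's own level yields a reaction energy in electronic energy between the separate, relaxed molecules of the two sides at B3LYP-D3(BJ)/def2-SVP in the gas phase that comes to 16.1 kcal/mol. The next basis set yields a reaction energy in electronic energy between the separate, relaxed molecules of the two sides at B3LYP-D3(BJ)/6-31G(d)//B3LYP-D3(BJ)/def2-SVP in the gas phase that comes to 19.3 kcal/mol. Then I write down a reaction energy in electronic energy between the separate, relaxed molecules of the two sides at B3LYP/6-31G(d)//B3LYP-D3(BJ)/def2-SVP in the gas phase that comes to 9.8 kcal/mol. The calculation continues with a reaction energy in electronic energy between the separate, relaxed molecules of the two sides at M06-2X/6-31G(d)//B3LYP-D3(BJ)/def2-SVP in the gas phase that comes to 21.6 kcal/mol. Next I have a reaction energy in electronic energy between the separate, relaxed molecules of the two sides at PBE0-D3(BJ)/def2-SVP//B3LYP-D3(BJ)/def2-SVP in the gas phase that comes to 25.0 kcal/mol. I close this list with a reaction energy in electronic energy between the separate, relaxed molecules of the two sides at ωB97X-D/def2-SVP//B3LYP-D3(BJ)/def2-SVP in the gas phase that comes to 21.8 kcal/mol.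

Back to the saddle point, one level at a time. I begin on the second basis set. With B3LYP-D3(BJ)/def2-SVP as the reference, B3LYP-D3(BJ)/6-31G(d)//B3LYP-D3(BJ)/def2-SVP gives a barrier, counted from the reactant at its lowest located minimum, that is 1.3 kcal/mol higher, in electronic energy in the gas phase. I stay there for the next entry. With B3LYP-D3(BJ)/def2-SVP as the reference, B3LYP/6-31G(d)//B3LYP-D3(BJ)/def2-SVP gives a barrier, counted from the reactant at its lowest located minimum, that is 1.5 kcal/mol higher, in electronic energy in the gas phase. One more entry belongs to that basis set. With B3LYP-D3(BJ)/def2-SVP as the reference, M06-2X/6-31G(d)//B3LYP-D3(BJ)/def2-SVP gives a barrier, counted from the reactant at its lowest located minimum, that is 5.3 kcal/mol higher, in electronic energy in the gas phase. I return to the first basis set. With B3LYP-D3(BJ)/def2-SVP as the reference, PBE0-D3(BJ)/def2-SVP//B3LYP-D3(BJ)/def2-SVP gives a barrier, counted from the reactant at its lowest located minimum, that is 5.5 kcal/mol higher, in electronic energy in the gas phase. One level remains. With B3LYP-D3(BJ)/def2-SVP as the reference, ωB97X-D/def2-SVP//B3LYP-D3(BJ)/def2-SVP gives a barrier, counted from the reactant at its lowest located minimum, that is 7.8 kcal/mol higher, in electronic energy in the gas phase.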